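Which bonds change, and between which labelled atoms, in the step `CC(=O)OC[N+:7]([B-:5](F)(F)[CH2:2][CH:4]=[CH2:1])=[CH2:3]>>CC(=O)OC[N:7]([B:5](F)F)[CH2:3][CH2:1][CH:4]=[CH2:2]`?

The step drawn here, read from left to right, is a transfer of the allyl group from boron to the imine carbon within the adduct of an allylborane with an imine, over a ring of six, giving an aminoborane.

The imine carbon C3 is a methylene end, double-bonded to N7. N7 carries the formal positive charge, B5 and an acetoxymethyl group. B5 carries the formal negative charge, two fluorines and the allyl group, bonded through its methylene C2. C2 is joined to C4, which bears one hydrogen, and C4 is double-bonded to the terminal methylene C1.

The new bond C1-C3 forms between the terminal carbon of the allyl group and the imine carbon, and C2-B5 breaks. N7-C3 drops to a single bond, C1-C4 drops to a single bond, and C4-C2 rises to a double bond. The product has a chain of four carbons on N7, running C3, C1, C4, C2, with C2 as its terminal methylene. In the product B5 has three bonds, to two fluorines and N7, and neither B5 nor N7 bears a formal charge. At the saddle point the ring of the reacting atoms is a chair.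

The zero of every barrier is the reactant at its lowest located minimum; the structures are the gas-phase ones throughout, and a solvent model is laid on them in single-point calculations; the barriers told here are electronic energies, all at B3LYP-D3(BJ)/def2-SVP. From the gas phase to a conductor-like polarizable continuum model of toluene this step's barrier goes from 3.1 kcal/mol to 4.0 kcal/mol: the change of medium shifts the barrier by +0.9 kcal/mol. With 192 steps of this class counted, the median of the shifts is +1.1 kcal/mol, and +0.6 kcal/mol to +1.8 kcal/mol is the span of eight in ten; this step is one of the counted; it lies within that span. Should a further step of the class come up, the barrier in the gas phase plus 1.1 kcal/mol serves as the estimate of the one in the conductor-like model of toluene, in most cases within 0.7 kcal/mol, the span's greatest distance from the median; that margin is on the change of medium alone; with 0.7 kcal/mol of margin on 1.1 kcal/mol, eight cases of ten share the sign of the shift, while its size runs from +0.6 kcal/mol to +1.8 kcal/mol: which way is settled, how far is not. This step's barrier by the rule is 3.1 kcal/mol plus 1.1 kcal/mol, which is 4.2 kcal/mol, and the calculation in the conductor-like model of toluene has 4.0 kcal/mol, a distance of 0.2 kcal/mol, inside the margin; the barrier in the gas phase, left as it is, lies 0.9 kcal/mol from the value computed in the conductor-like model of toluene.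

How often such an estimate holds was counted on some computed cases of the class; for further cases it may hold less often.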